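`[CH:5]#[CH:6].C[S:8][OH:2]>>C[S@:8]([CH:6]=[CH2:5])=[O:2]`

`[CH:5]#[CH:6].C1CC([S:8][OH:2])C1>>C1CC([S@:8]([CH:6]=[CH2:5])=[O:2])C1`

The two reactions shown share their class: either one, taken from left to right as drawn, is a syn addition of a sulfenic acid to an alkyne over five centres, giving the vinyl sulfoxide.

Both reactions take the same alkyne, acetylene, with its carbons labelled C5 and C6, and both change the same atoms in the same way. On the left-hand side stand acetylene and a sulfenic acid, whose sulfur S8 carries O2, and O2 carries H2. On the right-hand side stands one molecule, a vinyl sulfoxide. Its vinyl group is joined to S8 through C6, and the former H2 is now on C5. Two bonds are new, C5-H2 and C6-S8, and O2-H2 is gone. C5-C6 is triple on the left and double on the right, and the sulfur-oxygen bond is single on the left and double on the right. The one group that changes is the group on S8: the methyl member has a methyl group there, the cyclobutyl member a cyclobutyl ring bound through one ring carbon. On both sides it stands directly on S8, an atom whose bonds change.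

At neither level is a structure relaxed again: reactants and products stand as optimised at B3LYP-D3(BJ)/def2-SVP; for both members the reaction energy is taken between the separate, relaxed molecules of the two sides, right-hand side less left-hand side; neither the kind of energy nor the medium changes: each number is an electronic reaction energy in the gas phase; reaction energies are ranked with their signs, the more negative being the lower, and not ranked at 1.0 kcal/mol or less apart. The methyl member's reaction energy at B3LYP/def2-SVP amounts to -23.3 kcal/mol, the cyclobutyl member's to -24.2 kcal/mol; neither is named as the lower, since 0.9 kcal/mol is too close to call. Taken at B3LYP-D3(BJ)/def2-SVP, the reaction energy is -27.7 kcal/mol in the methyl member's case and -29.4 kcal/mol in the cyclobutyl member's, so that the cyclobutyl member lies 1.7 kcal/mol lower. Run the cyclobutyl member's reaction forwards and the methyl member's backwards, on paper: the energy of that exchange is the cyclobutyl member's reaction energy less the methyl member's. As the level changes, the methyl member's reaction energy shifts by -4.4 kcal/mol, the cyclobutyl member's by -5.2 kcal/mol; the difference was -0.9 kcal/mol and becomes -1.7 kcal/mol: a change of 0.8 kcal/mol. For 279 counted pairs from 200 reactions of the class, this change of level shifts a reaction energy by 6.6 kcal/mol and the difference within a pair by 0.4 kcal/mol, median sizes; in eight pairs out of ten the difference changes by at most 0.9 kcal/mol; 184 pairs can be ranked at B3LYP/def2-SVP, and at B3LYP-D3(BJ)/def2-SVP the ranking is unchanged in 170, reversed in none and lost, as too close, in 14; this pair was itself counted for the class. For one more pair from the class, carry the difference at B3LYP/def2-SVP over unchanged; eight times out of ten the difference at B3LYP-D3(BJ)/def2-SVP lies within 0.9 kcal/mol of that; of the 184 ranked pairs the ranking survives in 170; for a single reaction energy the median shift is 6.6 kcal/mol: at least twice a difference's 0.4 kcal/mol; the accuracy of either level is not what these counts test. The rule, applied to this pair, misses by 0.8 kcal/mol, within the 0.9 kcal/mol allowed; and a ranking is possible at B3LYP-D3(BJ)/def2-SVP (the cyclobutyl member lower) but not at B3LYP/def2-SVP.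

How often such an estimate holds was counted on some computed cases of the class; for further cases it may hold less often.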